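The bonds to make and break can be read off `C[C:3](C)=[CH:1][CH:8](N)[NH:5]C>>C[C:3](C)(/[CH:1]=[CH:8]\N)[NH:5]C`: N5-C3 forms and C8-N5 breaks. By its class are meant the steps of two public data sets, computed anew, that share its pattern of bonds formed, broken and changed in order between the same elements.

What is the reactant? It is an open chain of three carbons, C3, C1 and C8, and neither side of the step holds a ring as drawn. C3 carries two methyl groups and no hydrogen, and a double bond joins it to C1, which bears one hydrogen. C8 is a saturated carbon with one hydrogen and two nitrogens on it: an amino group and N5. N5 carries one hydrogen and one methyl group. Neither side has a formal charge, and both sides are made of the same atoms, so the step is an isomerisation.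

Which group changes its carbon? The methylamino group, N5 with its methyl and its hydrogen, passes from C8 to C3. The amino group stays on C8, and every hydrogen stays on the atom that bears it as drawn.

What happens to the double bond? C3-C1 drops to a single bond, and C8-C1 rises to a double bond.

What do the reacting atoms form at the saddle point? There, N5, C3, C1 and C8 form a ring of four atoms.

What is new in the product? C3 now bears N5 beside its two methyl groups and C1. C8 bears the amino group, one hydrogen and the double bond to C1, so the amino nitrogen stands on an alkene carbon.

Barriers from the minimum at the reactant end of the path, in electronic energy, in the gas phase, on geometries optimised at B3LYP-D3(BJ)/def2-SVP. This step's barrier is 69.1 kcal/mol at B3LYP/def2-SVP and 67.5 kcal/mol at B3LYP-D3(BJ)/def2-SVP: it moves by -1.6 kcal/mol. Its class, 181 steps computed alike, has a median of -0.4 kcal/mol for that change, with eight of ten from -1.1 kcal/mol to +0.1 kcal/mol: this step lies under the lower end of that span. Between B3LYP/def2-SVP and B3LYP-D3(BJ)/def2-SVP the class's median move is small, -0.4 kcal/mol: on a next step of this class computed alike it is the allowance that counts: 0.7 kcal/mol around the barrier at B3LYP/def2-SVP with the median added, as in eight of ten or more of these steps. For this step the sum is 68.7 kcal/mol and the barrier at B3LYP-D3(BJ)/def2-SVP 67.5 kcal/mol: 1.2 kcal/mol apart, outside the allowance; taken as it is, the barrier at B3LYP/def2-SVP misses that at B3LYP-D3(BJ)/def2-SVP by 1.6 kcal/mol; this step is itself among the 181 steps counted.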